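On seeing the two structures, the forecaster thought of a dipole closing across a ring double bond to give a bicyclic product. It reasoned that both new bonds would be made in the same step.

The forecaster argued that the double bond would be drained of electrons by the carbonyl groups at its two ends. It thought that the acetyl group would drain the ring further. The forecaster mistook the carbon end of the dipole for the nucleophilic one, which in a nitrile oxide is the oxygen, so it expected the carbon-carbon contact to be the tighter of the two at the saddle point. The bromine was expected to stretch that contact somewhat.

For the height of the climb, the forecaster assumed that the electronic part should be small for such a double bond, and it thought that the entropy lost on going from the complex would supply the rest. The forecaster concluded that the saddle point should be early, and it reasoned so from the long carbon-oxygen contact and from a product that should lie well below the reactants.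

Who is who has to be fixed before any number is read: partner A is `[O-:7][N+:2]#[C:5]Br`, which bears N2, C5 and O7, and partner B is `CC(=O)C1=CC(=O)[CH:9]=[CH:6]C1=O`, which bears C6 and C9. As drawn, C5-C6 forms and O7-C9 forms, and these two atoms of each partner, with N2 between C5 and O7, make up the new ring.

What does the saddle point look like? The reacting atoms form a ring of five there, and the path runs in one stage. The optimised structure has C5-C6 measuring 2.21 Å at the transition state. On this carbon-carbon contact, the forecast of 2.15 Å for C5-C6 is 0.06 Å shorter than the calculated value and counts as a hit.

The other contact comes next. The same structure shows O7-C9 measuring 2.31 Å. The forecast of 2.45 Å for O7-C9 is 0.14 Å longer than the calculated value and counts as a hit. For scale, the finished ring has C5-C6 measuring 1.52 Å at the product end of the path and O7-C9 measuring 1.47 Å.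

How far have the bonds come at this point? A convention is needed to answer: by bond order is meant the Wiberg bond order in the IAO basis, by charge the IAO charge, at B3LYP-D3(BJ)/def2-SVP. In these terms C5-C6 has made 29% of its change in bond order at the transition state, and O7-C9 has made 23% of its change in bond order. As to where the saddle point lies on the way: the blind forecast that the transition state would be early holds: the saddle point is early.

What does it cost each partner to reach this shape? The energies need their convention: barriers are counted from the complex of the two partners; unless something else is named they are given in free energy (harmonic, 1 atm), in the gas phase, at M06-2X/def2-TZVP//B3LYP-D3(BJ)/def2-SVP. The split of the electronic barrier says that the 15.0 kcal/mol of electronic energy to distort partner A, the 3.9 kcal/mol of electronic energy to distort partner B and the electronic interaction energy of -17.0 kcal/mol between them add up to the barrier of 1.9 kcal/mol in electronic energy above the separated molecules at B3LYP-D3(BJ)/def2-SVP in the gas phase.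

Where does the path end? The calculation finds a -32.6 kcal/mol reaction energy in free energy (harmonic, 1 atm) between the minima at the two ends of the path at M06-2X/def2-TZVP//B3LYP-D3(BJ)/def2-SVP in the gas phase.

How high is the climb itself? The computed answer is a barrier of 18.2 kcal/mol in free energy (harmonic, 1 atm) above the complex of the two partners at M06-2X/def2-TZVP//B3LYP-D3(BJ)/def2-SVP in the gas phase. Set against that value, the blind forecast of 18.0 kcal/mol for the barrier in free energy (harmonic, 1 atm) above the complex of the two partners at M06-2X/def2-TZVP//B3LYP-D3(BJ)/def2-SVP in the gas phase lies 0.2 kcal/mol under the calculated value and counts as a hit.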